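`CCC[C:1]1=[C:6](C(F)(F)F)[CH2:2][C:4](=[O:5])[CH2:7]1`

As drawn, the two substituents sit on the alkene of the ring: a propyl group on C1 and a trifluoromethyl group on C6. Neither stands on the carbonyl carbon. C1 and C6 are joined by the ring's double bond, and each has a methylene neighbour: C7 is bonded to C1, and C2 is bonded to C6. Both methylene carbons are also bonded to C4, which bears the carbonyl oxygen O5. The ring of the reactant has five atoms, and it holds one alkene and one ketone.

The step as drawn is `CCC[C:1]1=[C:6](C(F)(F)F)[CH2:2][C:4](=[O:5])[CH2:7]1>>CCC[C:1]([C:6](C(F)(F)F)=[CH2:2])=[CH2:7].[C-:4]#[O+:5]`. As drawn, from left to right, this step is a cheletropic loss of carbon monoxide from a cyclic ketone to a diene.

Reading across the arrow, C2-C4 and C7-C4 break, and C4 leaves with O5 as carbon monoxide. C2-C6 rises to a double bond, C1-C7 rises to a double bond, and C6-C1 drops to a single bond. The carbon-oxygen bond C4-O5 goes from the double bond drawn in the ketone to the triple bond drawn in carbon monoxide. The propyl and trifluoromethyl groups stay on C1 and C6 on both sides of the arrow.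

From these structures one would expect a single transition state with both breaking bonds partly broken at once. The forecaster reasoned that the electron count allowed a thermal concerted path with no intermediate. The path should then run as one stage. The forecaster judged the height of the barrier from the bonds traded across the arrow and from the ring size. The forecaster expected the two substituents to do little for the barrier, since neither stood on a carbon with a breaking bond. The forecaster thought the two breaking bonds nearly equivalent. The forecaster mistakenly reasoned that electron density left on the diene fragment would be better tolerated near C1 than near C6, though it is C6 that bears the electron-withdrawing trifluoromethyl group, and inferred from that mistaken premise that C7-C4 would run slightly ahead of C2-C4. The forecaster argued that the endothermic character would push the transition state toward product geometry, and that the bond stretching would spread over a broad region. The forecaster concluded that the position would be central.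

The path can now be followed from the reactant end, with one length and one bond order to read for each breaking bond at every place. Barriers are counted from the minimum at the reactant end of the path; unless something else is named they are given in electronic energy, in the gas phase, at B3LYP-D3(BJ)/def2-SVP. Throughout, by bond order is meant the Wiberg bond order in the IAO basis.

The first place to look is the pair of breaking bonds in the lower part of the path. 4% into the stretch of the path in which the bonds change, the electronic energy at B3LYP-D3(BJ)/def2-SVP in the gas phase stands at 19.1 kcal/mol above the minimum at the reactant end of the path; C2-C4 is 1.58 Å long (bond order 0.91), C7-C4 is 1.62 Å long (0.89).

Where does the transition state lie? The transition state comes at 52% of the stretch of the path in which the bonds change. The blind forecast that the transition state would be central holds: judged by how far the bond changes have come, the transition state is central.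

The same pair of bonds is the next thing to look at, now at the top of the path. 52% into the stretch of the path in which the bonds change, the electronic energy at B3LYP-D3(BJ)/def2-SVP in the gas phase stands at 54.7 kcal/mol above the minimum at the reactant end of the path; C2-C4 is 2.10 Å long (bond order 0.42), C7-C4 is 2.16 Å long (0.38). At 52% of that stretch the path is not yet at its end: the energy there lies 24.4 kcal/mol above the minimum at the product end of the path. The step carries a 30.3 kcal/mol reaction energy in electronic energy between the minima at the two ends of the path at B3LYP-D3(BJ)/def2-SVP in the gas phase.

How high is the barrier? The calculation gives a 54.7 kcal/mol barrier in electronic energy above the minimum at the reactant end of the path at B3LYP-D3(BJ)/def2-SVP in the gas phase. Beside it stands a 56.7 kcal/mol barrier in electronic energy above the minimum at the reactant end of the path at ωB97M-V/def2-TZVP//B3LYP-D3(BJ)/def2-SVP in the gas phase. The blind forecast of 47.0 kcal/mol for the barrier in electronic energy above the minimum at the reactant end of the path at B3LYP-D3(BJ)/def2-SVP in the gas phase lies 7.7 kcal/mol under the calculated value.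

Do the two breaking bonds change together or one after the other? C7-C4 reaches half of its change at 45% of the stretch of the path in which the bonds change, and C2-C4 reaches half of its change at 48% of that stretch. C7-C4 and C2-C4 are about equally far along at the transition state. For the course of the path as a whole, the blind forecast that the path would run in one stage holds: along the path the bonds change in one stage. On the sequence of the pair, the forecast that C7-C4 would change before C2-C4 along the path stays open: the calculation does not settle it. With the geometries unchanged, a better level, ωB97M-V/def2-TZVP, gives this step a reaction energy of +25.5 kcal/mol.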